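`CC1(C)C[C@H:1]2[CH:3]=[N:8][C@:5]1(C)[N:7]=[N:4]2>>CC1(C)C[CH:1]=[CH:3][N:8]=[C:5]1C.[N:4]#[N:7]`

`C[C@@]1(CO)C[C@@H:1]2[CH:3]=[N:8][C@@:5]1(C)[N:7]=[N:4]2>>C[C@@]1(CO)C[CH:1]=[CH:3][N:8]=[C:5]1C.[N:4]#[N:7]`

One class holds both reactions shown: taken from left to right as drawn, either one is a retro-Diels-Alder loss of dinitrogen from the bridged adduct of an azine and an alkene or allene.

In the methyl member and the hydroxymethyl member alike, the labelled atoms and the bonds that change are the same. The left-hand side of each is one bicyclic molecule, in which the bridgeheads C1 and C5 are linked by three bridges of two atoms each: C3-N8, drawn double; N7-N4, drawn double; and a methylene bonded to C1 with an unlabelled ring carbon bonded to C5. The right-hand side of each is two molecules: dinitrogen, from N4 and N7, and a six-membered ring of C1, C3, N8, C5, the unlabelled ring carbon and the methylene.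

C5-N7 and N4-C1 break. C3-N8 drops to a single bond, C1-C3 rises to a double bond, and C5-N8 rises to a double bond. N7-N4 is a triple bond on the right-hand side.

One group is changed. The unlabelled ring carbon carries two methyl groups in the methyl member; in the hydroxymethyl member, a hydroxymethyl group replaces one of them, on both sides of the reaction. This carbon is bonded to C5, so the changed group stands next to an atom whose bonds change. The methylene stands between this carbon and C1.

The level B3LYP-D3(BJ)/def2-SVP and electronic energy are common to the four reaction energies; the same structures, those optimised in the gas phase, are used in both media; lower means more negative or less positive, and a lower member is named only where the two differ by more than 1.0 kcal/mol; both reaction energies are defined alike: the difference between the separate, relaxed molecules of the two sides, with the left-hand side subtracted.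

In the gas phase, -31.9 kcal/mol is computed as the reaction energy of the methyl member, -28.5 kcal/mol as that of the hydroxymethyl member, so that the methyl member lies 3.4 kcal/mol lower.

In a conductor-like polarizable continuum model of acetonitrile the reaction energy of the methyl member is -29.6 kcal/mol and that of the hydroxymethyl member -27.9 kcal/mol: a difference of 1.7 kcal/mol, and the methyl member lies lower.

On paper, the hydroxymethyl member's reaction forwards and the methyl member's backwards add up to an exchange, whose energy is the hydroxymethyl member's reaction energy less the methyl member's.

The shifts from the gas phase to the conductor-like model of acetonitrile are +2.3 kcal/mol (the methyl member) and +0.6 kcal/mol (the hydroxymethyl member); the difference reads +3.4 kcal/mol in the gas phase and +1.7 kcal/mol in the conductor-like model of acetonitrile and so changes by 1.7 kcal/mol.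

For 416 counted pairs from 385 reactions of the class, this change of medium shifts a reaction energy by 2.4 kcal/mol and the difference within a pair by 0.3 kcal/mol, median sizes; in eight pairs out of ten the difference changes by at most 0.7 kcal/mol; a lower member can be named in the gas phase in 191 pairs: in the conductor-like model of acetonitrile the same member is lower in 157, the other in none, and the call is too close in 34; this pair is one of the pairs counted for the class.

Looking ahead to the next pair of this class, take the difference as it stands in the gas phase and use that value in the conductor-like model of acetonitrile: eight pairs out of ten stay within 0.7 kcal/mol; in 157 of the 191 ranked pairs the lower member stays the same; a difference changes by 0.3 kcal/mol in the median, a reaction energy on its own shifts by 2.4 kcal/mol: at least twice as much; agreement between the two settings is counted; the accuracy of the continuum model is a separate matter.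

This pair's own difference changes by 1.7 kcal/mol between the two settings, outside the rule's 0.7 kcal/mol; and the methyl member keeps the lower reaction energy from the gas phase to the conductor-like model of acetonitrile.

How often such an estimate holds was counted on some computed cases of the class; for further cases it may hold less often.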